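`C[C:7]1=[CH:3][C@@H:5]2[CH2:4][CH2:8][C@H:6]1[C:1](C)=[C:2]2C#N>>C[c:7]1[cH:6][c:1](C)[c:2](C#N)[cH:5][cH:3]1.[CH2:8]=[CH2:4]`

`C[C:1]1=[C:2](C#N)[C@H:5]2[CH2:4][CH2:8][C@@H:6]1[C:7](C#N)=[CH:3]2>>C[c:1]1[cH:6][c:7](C#N)[cH:3][cH:5][c:2]1C#N.[CH2:8]=[CH2:4]`

The two reactions shown share their class: either one, taken from left to right as drawn, is a retro-Diels-Alder loss of an alkene from a bicyclooctadiene to an arene.

Both the methyl member and the cyano member have one skeleton on the left-hand side: a bicyclooctadiene whose bridgehead atoms C5 and C6 are linked by three two-carbon bridges, the saturated C8-C4 and the two double bonds C3-C7 and C1-C2. In both, C1 carries a methyl group and C2 a cyano group. The right-hand side of each reaction holds two molecules, a substituted arene and ethene. The bonds C5-C4 and C6-C8 are gone. C8-C4, single on the left-hand side, is the double bond of ethene. The six atoms C1, C2, C5, C3, C7 and C6 form the arene ring: C5-C3, C5-C2, C7-C6 and C6-C1, drawn single on the left-hand side, and C3-C7 and C1-C2, drawn double there, are its six ring bonds. The one changed group stands on C7: a methyl group in the methyl member, a cyano group in the cyano member. On the left-hand side C7 holds neither bond that breaks; it is an end of C3-C7 and of C7-C6, and its neighbour C6 is an end of C6-C8. On the right-hand side the group stands on the ring carbon C7, between C6 and C3.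

A difference of 1.0 kcal/mol or less is too close to call; above that, the lower reaction energy is the more negative or less positive one; both reaction energies are defined alike: the difference between the separate, relaxed molecules of the two sides, with the left-hand side subtracted; the four numbers rest on the structures optimised at B3LYP-D3(BJ)/def2-SVP; gas phase and electronic energy are common to the four reaction energies.

At B3LYP-D3(BJ)/def2-SVP the methyl member shows a reaction energy of 3.3 kcal/mol, the cyano member one of 5.2 kcal/mol; the difference comes to 1.9 kcal/mol, and the lower value belongs to the methyl member.

The methyl member has a reaction energy of 6.0 kcal/mol at ωB97M-V/def2-TZVP, the cyano member one of 7.8 kcal/mol; the difference comes to 1.8 kcal/mol, and the lower value belongs to the methyl member.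

The difference, the cyano member's reaction energy less the methyl member's, is itself a reaction energy: that of a formal exchange, the cyano member's reaction run forwards and the methyl member's run backwards.

Between B3LYP-D3(BJ)/def2-SVP and ωB97M-V/def2-TZVP the shifts in reaction energy are +2.7 kcal/mol for the methyl member, +2.6 kcal/mol for the cyano member; that takes the difference from +1.9 kcal/mol to +1.8 kcal/mol: a change of 0.1 kcal/mol.

From 110 reactions of this class 130 pairs were formed and counted: the median shift of a reaction energy is 4.4 kcal/mol in size, the median change of a difference 0.3 kcal/mol; eight in ten differences change by 0.8 kcal/mol or less; a lower member can be named at B3LYP-D3(BJ)/def2-SVP in 70 pairs: at ωB97M-V/def2-TZVP the same member is lower in 57, the other in none, and the call is too close in 13; this pair is one of the pairs counted for the class.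

Given a further pair from this class, the difference at B3LYP-D3(BJ)/def2-SVP is kept as the estimate at ωB97M-V/def2-TZVP, with 0.8 kcal/mol either way covering eight cases out of ten; the lower member stays the lower in 57 of 70 pairs that can be ranked; a difference changes by 0.3 kcal/mol in the median, a reaction energy on its own shifts by 4.4 kcal/mol: at least twice as much; agreement between the two settings is counted; the accuracy of either level is a separate matter.

This pair: a change of 0.1 kcal/mol in the difference, within the 0.8 kcal/mol that covers eight pairs in ten; the ranking is the same both times: the methyl member lies lower at B3LYP-D3(BJ)/def2-SVP and at ωB97M-V/def2-TZVP.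

How often such an estimate holds was counted on some computed cases of the class; for further cases it may hold less often.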